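The step `C[CH:7]=[N+:2]=[N-:3].Brc1ccc(C[C:6]#[CH:5])cc1>>C[C@H:7]1[N:2]=[N:3][C:6](Cc2ccc(Br)cc2)=[CH:5]1` requires two new bonds, C7-C5 and N3-C6. On the left, C7 carries a methyl group and a hydrogen and is doubly bonded to N2, which bears the positive formal charge, while N3 at the end of the chain bears the negative one. In the alkyne, C5 is the terminal carbon with its hydrogen, and C6 carries a methylene group linked to a benzene ring with bromine in the para position. No pair of bonded atoms comes apart: in the product C7 and N2 are still joined, and so are C5 and C6. C7-N2 drops to a single bond and C5-C6 drops to a double bond. The formal charges are gone on the right, where C5 is joined to C7 and N3 to C6, so a ring closes.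

The step drawn here, read from left to right, is a 1,3-dipolar cycloaddition of a diazo compound to an alkyne.

The saddle point and the minima on both sides were optimised at B3LYP-D3(BJ)/def2-SVP, and every other level is a single point on those structures. At the saddle point the reacting atoms form a ring of five atoms. How high does that saddle point stand, and how far does the number differ from level to level? And how far does the energy of the whole step differ?

The setting, unless another is named: electronic energy, B3LYP-D3(BJ)/def2-SVP, the gas phase, with a barrier measured from the separated molecules. The geometry's own level assigns the saddle point a 10.9 kcal/mol barrier at B3LYP-D3(BJ)/def2-SVP in the gas phase, in electronic energy, above the separated molecules. The series of single points opens with a 10.1 kcal/mol barrier at PBE0-D3(BJ)/def2-SVP//B3LYP-D3(BJ)/def2-SVP in the gas phase, in electronic energy, above the separated molecules. One basis set on, the calculation arrives at an 11.6 kcal/mol barrier at PBE0-D3(BJ)/def2-TZVP//B3LYP-D3(BJ)/def2-SVP in the gas phase, in electronic energy, above the separated molecules. Another functional name brings a 15.5 kcal/mol barrier at M06-2X/def2-TZVP//B3LYP-D3(BJ)/def2-SVP in the gas phase, in electronic energy, above the separated molecules. The series closes with a 15.9 kcal/mol barrier at ωB97X-D/def2-TZVP//B3LYP-D3(BJ)/def2-SVP in the gas phase, in electronic energy, above the separated molecules.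

Now the whole step, from the separate molecules to the ring. The geometry's own level assigns it a -57.6 kcal/mol reaction energy at B3LYP-D3(BJ)/def2-SVP in the gas phase, in electronic energy, between the separate, relaxed molecules of the two sides. The single points, in the same sequence, open with a -66.2 kcal/mol reaction energy at PBE0-D3(BJ)/def2-SVP//B3LYP-D3(BJ)/def2-SVP in the gas phase, in electronic energy, between the separate, relaxed molecules of the two sides. Next stands a -63.3 kcal/mol reaction energy at PBE0-D3(BJ)/def2-TZVP//B3LYP-D3(BJ)/def2-SVP in the gas phase, in electronic energy, between the separate, relaxed molecules of the two sides. The third single point yields a -55.3 kcal/mol reaction energy at M06-2X/def2-TZVP//B3LYP-D3(BJ)/def2-SVP in the gas phase, in electronic energy, between the separate, relaxed molecules of the two sides. The series ends with a -59.3 kcal/mol reaction energy at ωB97X-D/def2-TZVP//B3LYP-D3(BJ)/def2-SVP in the gas phase, in electronic energy, between the separate, relaxed molecules of the two sides.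

How far, then, does each barrier stand from the one at the geometry's own level? Taking the single points in the same sequence, set against B3LYP-D3(BJ)/def2-SVP, PBE0-D3(BJ)/def2-SVP//B3LYP-D3(BJ)/def2-SVP moves the barrier, counted from the separated molecules, by 0.8 kcal/mol: the two values count as about the same; both barriers are in electronic energy in the gas phase. For the next level in the series, set against B3LYP-D3(BJ)/def2-SVP, PBE0-D3(BJ)/def2-TZVP//B3LYP-D3(BJ)/def2-SVP moves the barrier, counted from the separated molecules, by 0.7 kcal/mol: the two values count as about the same; both barriers are in electronic energy in the gas phase. Of the remaining two, the calculation has this for the third: set against B3LYP-D3(BJ)/def2-SVP, M06-2X/def2-TZVP//B3LYP-D3(BJ)/def2-SVP raises the barrier, counted from the separated molecules, by 4.6 kcal/mol; both barriers are in electronic energy in the gas phase. Last in the series, set against B3LYP-D3(BJ)/def2-SVP, ωB97X-D/def2-TZVP//B3LYP-D3(BJ)/def2-SVP raises the barrier, counted from the separated molecules, by 5.0 kcal/mol; both barriers are in electronic energy in the gas phase.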